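What does this sulfur compound do when it rearranges, how high is the barrier, and how close can someone come who has only the structures to go on?

Let us begin with what the forecaster could see, and what not. It had the two structures, the bonds that change, the level of theory and the medium, and it had no number from the calculation. Here is the step as drawn, and you can follow every label in it: `CC(=O)[N:9]=[S@@:2](C1CC1)[CH2:7][CH:3]=[CH2:5]>>CC(=O)[N:9]([CH2:5][CH:3]=[CH2:7])[S:2]C1CC1`.

As drawn, from left to right, this step is a [2,3] rearrangement of an allyl sulfilimine to an N-allyl sulfenamide.

Read the left side slowly. N9 carries the acetyl group and a double bond to S2. S2 also carries the cyclopropyl ring and C7. C7 is the methylene end of the allyl group and is joined to C3, and C3 is doubly bonded to the terminal C5. Now read the right side. N9 has kept S2 and the acetyl group and has gained C5. S2 has kept the cyclopropyl ring and has lost C7. So C5-N9 forms and C7-S2 breaks. In the same step C3-C7 rises to a double bond, and C5-C3 and S2-N9 each drop to a single bond.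

Now follow the forecaster's reasoning. The forecaster reasoned that nothing ionises in this step. It pictured the electrons moving in a closed loop through a cyclic transition state. The acetyl group on N9 should make that nitrogen less nucleophilic and should raise the barrier somewhat. The forecaster argued that the acetyl group should stabilise the product as well. The forecaster thought the cyclopropyl group on S2 a mostly innocent spectator. The bare alkene end at C5 should add no penalty at the forming bond. The forecaster inferred a single barrier height from these points. The forecaster expected the bond to large polarisable sulfur to stretch well beyond its normal length at the saddle point. The forming bond to the small nitrogen should still be long there. The forecaster reasoned that an exothermic step with the forming bond still far from its final length should have an early transition state.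

Now we turn to the calculation, and we go from the ends of the path to the top. For every energy that comes, the level is ωB97M-V/def2-TZVP//B3LYP-D3(BJ)/def2-SVP in the gas phase and the energies are given in enthalpy, unless something else is named; a barrier is counted from the minimum at the reactant end of the path. Start with the two structures themselves: the calculation places a reaction energy in enthalpy between the minima at the two ends of the path at ωB97M-V/def2-TZVP//B3LYP-D3(BJ)/def2-SVP in the gas phase that comes to -20.1 kcal/mol. How high is the pass between them? The barrier in enthalpy above the minimum at the reactant end of the path in the gas phase, always with the saddle point and the minima on both sides as optimised at B3LYP-D3(BJ)/def2-SVP, comes to 11.5 kcal/mol at B3LYP-D3(BJ)/def2-SVP, 17.5 kcal/mol at M06-2X/6-31G(d), 14.0 kcal/mol at PBE0-D3(BJ)/def2-SVP, 16.6 kcal/mol at ωB97X-D/def2-SVP and 21.4 kcal/mol at ωB97M-V/def2-TZVP. The blind forecast of 18.0 kcal/mol for the barrier in enthalpy above the minimum at the reactant end of the path at ωB97M-V/def2-TZVP//B3LYP-D3(BJ)/def2-SVP in the gas phase was 3.4 kcal/mol too low.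

The top of that pass carries a single imaginary frequency of 264i cm-1, and of the stretching of the two forming and breaking bonds in the imaginary mode, C5-N9 makes up 48%. Take the bond to sulfur. The calculation has C7-S2 measuring 1.85 Å at the reactant end of the path, and next comes C7-S2 measuring 2.29 Å at the transition state. The forecast of 2.40 Å for C7-S2 was 0.11 Å too long, which counts as a hit.

The bond to nitrogen comes next. The optimised structures give C5-N9 measuring 1.47 Å at the product end of the path and C5-N9 measuring 2.28 Å at the transition state. The forecast of 2.15 Å for C5-N9 was 0.13 Å too short, which counts as a hit.

Lengths are one way to look at the saddle point, and the electrons are another: bond orders are Wiberg bond orders in the IAO basis and charges are IAO charges, at B3LYP-D3(BJ)/def2-SVP. S2 and N9 stay bonded on both sides of the arrow. The calculation has S2 with a charge of 0.86 e at the reactant end of the path and N9 with a charge of -0.70 e. Next come S2 with a charge of 0.63 e at the transition state and N9 with a charge of -0.58 e.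

The changing bonds show a C5-N9 bond order of 0.26 and a C7-S2 bond order of 0.49. The allyl carbons show a C3-C7 bond order of 1.37 and a C5-C3 bond order of 1.57. Along the path the bonds change in one stage, and along the path C7-S2 changes before C5-N9.

How far have the two bonds come at the top? C5-N9 has made 26% of its change in bond order at the transition state, and C7-S2 has made 46% of its change in bond order. The two forming and breaking bonds have made 36% of their change in bond order on average. The blind forecast that the transition state would be early holds: the transition state is early.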